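Two bonds have to be made in `C/[N:1]=[N+:9](\C)[N-:4]C(=O)CC#N.Br[C:2]#[CH:3]>>C[N:1]1[N:9](C)[N:4](C(=O)CC#N)[C:2](Br)=[CH:3]1`: N1-C3 and N4-C2.

The step drawn here, read from left to right, is a 1,3-dipolar cycloaddition of an azimine to an alkyne.

What does the azimine bring? It is a chain of three nitrogen atoms, N1, N9 and N4. N1 carries a methyl group and is joined to N9 by a double bond. N9 carries the second methyl group and a formal positive charge. N4 carries a formal negative charge, is joined to N9 by a single bond, and bears the cyanoacetyl group: a carbonyl carbon on N4, then a methylene group, then a cyano group. None of the bonds inside this group changes.

What does the alkyne bring? It is bromoacetylene, two carbon atoms joined by a triple bond. C2 carries the bromine atom and C3 carries the hydrogen atom.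

Which atom meets which? N1, the nitrogen end with the methyl group, bonds to C3, the carbon with the hydrogen atom. N4, the nitrogen end with the cyanoacetyl group, bonds to C2, the carbon with the bromine atom. N9 takes no new bond.

Does any bond have to break outright? As drawn, none does. N1-N9 drops to a single bond, and C3-C2 drops to a double bond. N9-N4 is drawn as a single bond on both sides.

What is new in the product? A five-membered ring of N1, N9, N4, C2 and C3 stands closed by the two new bonds, and it carries no formal charges. N1 and N9 each bear a methyl group, N4 the cyanoacetyl group, C2 the bromine atom and C3 the hydrogen atom.

Both barriers count from the separated molecules, at B3LYP-D3(BJ)/def2-SVP, with geometries and harmonic frequencies of that level, as ideal gases at 298.15 K and 1 atm each; in this class two molecules meet at the saddle point.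

A Gibbs free energy of activation adds to the electronic barrier the changes in zero-point energy, thermal enthalpy and, times minus the temperature, entropy.

7.6 kcal/mol in electronic energy, 19.5 kcal/mol in free energy: a correction of +11.9 kcal/mol.

By itself the entropy term is +11.8 kcal/mol: two molecules that moved freely are one unit at the saddle point, and that motion is now vibration.

In the 338 reactions counted for this class the median correction is +13.7 kcal/mol, four in five from +12.1 kcal/mol to +14.7 kcal/mol; here it lies under that range.

A margin of 1.6 kcal/mol around the electronic barrier plus 13.7 kcal/mol took in at least four in five of these reactions: keep it for a further reaction.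

This reaction's own sum, 21.3 kcal/mol, misses the computed 19.5 kcal/mol by 1.8 kcal/mol: outside the margin.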